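`CC(=O)[CH:3]=[N+:2]=[N-:6].CC[C:1](C)=[CH2:4]`

Let us draw the ring in which the bonds change: C3, N2, N6, C1 and C4, the five reacting atoms that close on one another at the saddle point, where the acetyl carbonyl group is s-trans to the reacting double bond beside it. Three of them come from `CC(=O)[CH:3]=[N+:2]=[N-:6]`, where C3 bears the acetyl group and a hydrogen, N2 sits in the middle with the formal positive charge, and N6 is the terminal nitrogen with the formal negative charge. The other two come from `CC[C:1](C)=[CH2:4]`, where C1 bears a methyl and an ethyl group and C4 is the methylene end.

Now we read the bonds off the drawing. C3-C4 forms, and N6-C1 forms. C3-N2 drops to a single bond, and C4-C1 drops to a single bond. What we end with is `CC[C@@:1]1(C)[N:6]=[N:2][C@@H:3](C(C)=O)[CH2:4]1`, with the substituted carbon C1 on nitrogen and the methylene carbon C4 next to the carbon that carries the acetyl group. The formal charges of the starting material are gone in the product as drawn.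

The saddle point and the minima on both sides are optimised at B3LYP-D3(BJ)/def2-SVP, and every other level we write on the board is a single point on those structures. Our questions are these. How high is the barrier at the level of the geometries? What does each of the other levels make of it? How much energy is released at each of them? And by how much does each barrier differ from that of the geometries' own level?

We settle the convention: what follows is electronic energy at B3LYP-D3(BJ)/def2-SVP in the gas phase wherever nothing else is named, with each barrier counted from the separated molecules.

For the barriers, the barrier in electronic energy above the separated molecules in the gas phase, always with the saddle point and the minima on both sides as optimised at B3LYP-D3(BJ)/def2-SVP, comes to 16.0 kcal/mol at B3LYP-D3(BJ)/def2-SVP, 14.5 kcal/mol at B3LYP-D3(BJ)/6-31G(d), 19.0 kcal/mol at B3LYP-D3(BJ)/def2-TZVP, 17.9 kcal/mol at M06-2X/6-31G(d) and 15.5 kcal/mol at PBE0-D3(BJ)/def2-SVP.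

Next we turn to the reaction energies, in the same order of levels. The geometries' own level yields a -29.2 kcal/mol reaction energy in electronic energy between the separate, relaxed molecules of the two sides at B3LYP-D3(BJ)/def2-SVP in the gas phase. With the next basis set we write a -32.1 kcal/mol reaction energy in electronic energy between the separate, relaxed molecules of the two sides at B3LYP-D3(BJ)/6-31G(d)//B3LYP-D3(BJ)/def2-SVP in the gas phase. The third entry is a -23.3 kcal/mol reaction energy in electronic energy between the separate, relaxed molecules of the two sides at B3LYP-D3(BJ)/def2-TZVP//B3LYP-D3(BJ)/def2-SVP in the gas phase. Then comes a -38.3 kcal/mol reaction energy in electronic energy between the separate, relaxed molecules of the two sides at M06-2X/6-31G(d)//B3LYP-D3(BJ)/def2-SVP in the gas phase. The fifth line of this column is a -37.2 kcal/mol reaction energy in electronic energy between the separate, relaxed molecules of the two sides at PBE0-D3(BJ)/def2-SVP//B3LYP-D3(BJ)/def2-SVP in the gas phase.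

Now the shifts of the barrier against the level of the geometries, one line each. In electronic energy in the gas phase, the change from B3LYP-D3(BJ)/def2-SVP to B3LYP-D3(BJ)/6-31G(d)//B3LYP-D3(BJ)/def2-SVP lowers the barrier, counted from the separated molecules, by 1.6 kcal/mol. In electronic energy in the gas phase, the change from B3LYP-D3(BJ)/def2-SVP to B3LYP-D3(BJ)/def2-TZVP//B3LYP-D3(BJ)/def2-SVP raises the barrier, counted from the separated molecules, by 2.9 kcal/mol. In electronic energy in the gas phase, the change from B3LYP-D3(BJ)/def2-SVP to M06-2X/6-31G(d)//B3LYP-D3(BJ)/def2-SVP raises the barrier, counted from the separated molecules, by 1.8 kcal/mol. In electronic energy in the gas phase, the change from B3LYP-D3(BJ)/def2-SVP to PBE0-D3(BJ)/def2-SVP//B3LYP-D3(BJ)/def2-SVP moves the barrier, counted from the separated molecules, by 0.5 kcal/mol, which counts as about the same. Outside that comparison, ωB97M-V/def2-TZVP, which benchmarks usually find more accurate, gives this step a barrier of 20.1 kcal/mol and a reaction energy of -34.8 kcal/mol on the same geometries.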